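Where does the transition state of this step lie between the reactant and the product?

The step as drawn is `CS[C:5](=[S:1])[O:2][CH2:6]/[CH:8]=[CH:3]/c1cccc(Cl)c1>>CS[C:5]([S:1][C@H:3](c1cccc(Cl)c1)[CH:8]=[CH2:6])=[O:2]`.

As drawn, from left to right, this step is a [3,3] rearrangement of an O-allylic thiono compound to the S-allylic thiolo compound, drawn as one step.

Which atoms take part? S1 is double bonded to C5, and C5 also carries O2 and a methylthio group. O2 is bonded to the methylene carbon C6, C6 to C8, and C8 is double bonded to C3. C3 bears a benzene ring with a chlorine atom on it. In the product, S1-C3 is a new bond and O2-C6 is lost. In the same step, C5-O2 rises to a double bond and S1-C5 drops to a single bond, while C6-C8 rises to a double bond and C8-C3 drops to a single bond.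

What shape do these atoms take on the way? At the transition state the reacting atoms form a ring of six atoms, a chair.

How long are the two bonds that form and break at that point? The optimised saddle point, with a single imaginary frequency of 311i cm-1, has 2.70 Å for S1-C3 and 2.00 Å for O2-C6 at the transition state. For scale, the ends of the path have O2-C6 at 1.44 Å at the reactant end of the path and S1-C3 at 1.88 Å at the product end of the path.

What moves as the molecule crosses the saddle point? O2-C6 makes up 81% of the stretching of the two forming and breaking bonds in the imaginary mode, and S1-C3 makes up 19% of the stretching of the two forming and breaking bonds in the imaginary mode.

Does one of the two bonds run in advance of the other, and how far has each come? Here, by bond order is meant the Wiberg bond order in the IAO basis, by charge the IAO charge, at B3LYP-D3(BJ)/def2-SVP. O2-C6 has made 62% of its change in bond order at the transition state, and S1-C3 has made 25% of its change in bond order. In the calculation, along the path S1-C3 lags behind O2-C6.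

Does an intermediate interrupt the path? Along the path the bonds change in one stage.

What charge does O2 carry as it parts from C6? The calculation has -0.29 e on O2 at the reactant end of the path against -0.40 e on O2 at the transition state.

So where does the saddle point stand, the opening question? On average the two forming and breaking bonds stand at 44% of their change in bond order, and the transition state is central.

How high is the climb to that point? Unless something else is named, barriers are counted from the reactant at its lowest located minimum and given in electronic energy, in the gas phase, at ωB97M-V/def2-TZVP//B3LYP-D3(BJ)/def2-SVP. The calculation gives a barrier of 28.7 kcal/mol in electronic energy above the reactant at its lowest located minimum at ωB97M-V/def2-TZVP//B3LYP-D3(BJ)/def2-SVP in the gas phase.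

Where does the step end? It ends with a reaction energy of -11.4 kcal/mol in electronic energy between the reactant and the product, each at its lowest located minimum at ωB97M-V/def2-TZVP//B3LYP-D3(BJ)/def2-SVP in the gas phase.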